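`C=C(c1ccc([N+](=O)[O-])cc1)/[CH:6]=[CH:1]\[CH:3]=[CH:4]/[CH3:5]`

What happens to the barrier of this hydrogen shift when the 4-nitrophenyl ring on the alkene is replaced by a benzyl group?

Start with the drawing, and leave the energies aside for now. Both members share one chain. C5 is the methyl carbon at its end, and it is joined to C4. C4 is double bonded to C3, C3 is joined to C1, and C1 is double bonded to C6. H5 starts on C5 and ends on C6, so H5-C6 forms and H5-C5 breaks in the same step. Meanwhile C5-C4 rises to a double bond, as does C3-C1, and C4-C3 drops to a single bond, as does C1-C6.

Now find the change. C6 carries an alkene carbon with a terminal methylene, and that carbon holds the varied group. The group therefore sits next to a reacting atom, and no reacting atom carries it directly. In `C=C(/[CH:6]=[CH:1]\[CH:3]=[CH:4]/[CH3:5])c1ccc([N+](=O)[O-])cc1` the 4-nitrophenyl ring stands directly on that alkene carbon. In `C=C(/C=C\C=C/C)Cc1ccccc1` a methylene lies between that carbon and the phenyl ring.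

The forecaster assumed that the methylene would insulate the ring in the benzyl member. The forecaster reasoned that the nitrophenyl ring would give a styrene-like unit able to accept electron density. That unit should drain density from near C6 and stabilise the transition state. The forecaster expected a loss of conjugation at saturating C6 to work against this. The forecaster judged that the polar stabilisation would slightly outweigh that loss. The forecaster concluded that the 4-nitrophenyl member should have the lower barrier, and it guessed a size for the gap.

Barriers are counted from the reactant at its lowest located minimum; unless something else is named they are given in electronic energy, in the gas phase, at ωB97M-V/def2-TZVP//B3LYP-D3(BJ)/def2-SVP. The blind forecast that the 4-nitrophenyl member would have the lower barrier does not hold: the barrier in electronic energy above the reactant at its lowest located minimum at ωB97M-V/def2-TZVP//B3LYP-D3(BJ)/def2-SVP in the gas phase for the benzyl member, 38.5 kcal/mol, is lower than that for the 4-nitrophenyl member, 40.0 kcal/mol. On the size of the gap, the blind forecast of 1.5 kcal/mol for the gap by which the 4-nitrophenyl member would lie below the other, both barriers taken in electronic energy above the reactant at its lowest located minimum at ωB97M-V/def2-TZVP//B3LYP-D3(BJ)/def2-SVP in the gas phase, came out 3.0 kcal/mol too large. Counted between the two members, the barrier in electronic energy above the reactant at its lowest located minimum at ωB97M-V/def2-TZVP//B3LYP-D3(BJ)/def2-SVP in the gas phase of the benzyl member lies 1.5 kcal/mol below that of the 4-nitrophenyl member.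

Next come the two transition states, taken bond by bond. By bond order is meant the Wiberg bond order in the IAO basis, at B3LYP-D3(BJ)/def2-SVP. The varied group stands one carbon away from C6. The bond to ask about is H5-C6, and then its partner H5-C5. H5-C5 and H5-C6 are about equally far along at the transition state of the 4-nitrophenyl member, and at the transition state of the benzyl member, H5-C5 and H5-C6 are about equally far along. Setting the pair side by side, the two members are about the same in the mean share of their change in bond order that the two forming and breaking bonds have made, the share of its change in bond order that H5-C6 has made, the share of its change in bond order that H5-C5 has made and the synchronicity, all at the transition state. As for the place of the saddle point on the path, the transition state is central in both members.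

Then look at where the step ends, with the new double bonds in place and the former H5 on C6. There, the reaction energy in electronic energy between the separate, relaxed molecules of the two sides at ωB97M-V/def2-TZVP//B3LYP-D3(BJ)/def2-SVP in the gas phase for the benzyl member, 1.1 kcal/mol, is lower than that for the 4-nitrophenyl member, 2.4 kcal/mol. Finally, with the method behind the geometries, the barrier in electronic energy above the reactant at its lowest located minimum at B3LYP-D3(BJ)/def2-SVP in the gas phase for the 4-nitrophenyl member, 37.9 kcal/mol, and that for the benzyl member, 37.0 kcal/mol, are about the same.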